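How high is the barrier of this rearrangement, and what does its transition state look like?

Let us start with what the forecaster could see and what it could not. It had the structures, the bonds that change, the level and the medium, and it had no number of the calculation. So put yourself in its place and look at the step itself: `O=C(C(F)(F)F)/[CH:6]=[CH:9]/[CH2:1][O:3][C:4](C(Cl)(Cl)Cl)=[NH:8]>>O=C(C(F)(F)F)[C@H:6]([NH:8][C:4](C(Cl)(Cl)Cl)=[O:3])[CH:9]=[CH2:1]`. The step drawn here, read from left to right, is a [3,3]-sigmatropic rearrangement of an allylic imidate to an amide (the Overman type).

Read the drawing from left to right, with a pencil if that helps. The carbon C4 bears the trichloromethyl group, and C6 bears the trifluoroacetyl group. The chain runs from O3 through C1 and C9 to C6, and N8 is double-bonded to C4, the carbon joined to O3. Walk along those atoms and you can list six of them: N8, C4, O3, C1, C9 and C6. The new bond N8-C6 forms, and O3-C1 breaks. C9-C6 drops to a single bond, and C1-C9 rises to a double bond. In the same step C4-O3 rises to a double bond, and N8-C4 drops to a single bond. Before any number appears, you already know which atoms to watch.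

Now the reasoning from the structures. The forecaster reasoned that the trichloromethyl group would pull electron density from the imidate and weaken the breaking carbon-oxygen bond. It expected the same group to stabilise the carbonyl forming at O3. It thought that this group would also make N8 a poorer nucleophile. The forecaster mistakenly argued that the trifluoroacetyl group would make C6 electrophilic (the electrophilic end of this alkene is the β carbon, C9), and from that premise it concluded that attack by N8 at C6 should be encouraged. It also wrongly supposed that the migrating double bond would give up only a little of its conjugation with the ketone (all of it is lost, since C6 is saturated in the product). Even so, the change from imidate to amide should make the step strongly exothermic, and that should put the transition state near the middle. For a rearrangement of this type with an activated alkene the forecaster guessed a height for the barrier and a length for each of the two bonds, and it guessed a central transition state.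

Let us take these one at a time, beginning with the geometry. The saddle point has a single imaginary frequency of 405i cm-1, and the path has a single stage. In the calculation the reacting atoms form a ring of six atoms in a chair: they lie roughly as in the chair form of cyclohexane, not as in its boat form.

Take the bond that breaks. The optimised structures have O3-C1 at 1.43 Å at the reactant end of the path and O3-C1 at 2.01 Å at the transition state. The forecast of 2.00 Å for O3-C1 turned out 0.01 Å too short, which counts as a hit. For the bond that forms, the optimised structures have N8-C6 at 1.46 Å at the product end of the path and N8-C6 at 2.18 Å at the transition state. The forecast of 2.10 Å for N8-C6 turned out 0.08 Å too short, which counts as a hit.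

For the next question, the charges are IAO charges and the bond orders are of Wiberg's kind, in the IAO basis, at B3LYP-D3(BJ)/def2-SVP. How far has each bond come by the transition state? The two bonds drawn as forming and breaking stand at a bond order of 0.31 for N8-C6 at the transition state and a bond order of 0.35 for O3-C1. Around the ring the calculation has a bond order of 1.42 for C4-O3 and a bond order of 1.43 for C1-C9. The remaining two ring bonds come out with a bond order of 1.53 for N8-C4 and a bond order of 1.45 for C9-C6. Measured against the two ends of the path, N8-C6 has made 32% of its change in bond order, and O3-C1 has made 62% of its change in bond order. On average the two forming and breaking bonds stand at 47% of their change in bond order. The blind forecast that the transition state would be central holds: this is a central transition state.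

Two atoms of the ring can also be read by their charges. For O3 the computed values are -0.33 e on O3 at the reactant end of the path and -0.41 e on O3 at the transition state. For C6 they are -0.20 e on C6 at the reactant end of the path and -0.08 e on C6 at the transition state.

Only now do energies enter, and they need a convention. The level is ωB97M-V/def2-TZVP//B3LYP-D3(BJ)/def2-SVP in the gas phase, the energies are given in electronic energy and a barrier is counted from the minimum at the reactant end of the path, unless something else is named. What does a continuum medium do to the barrier? Going from the gas phase to the SMD (solvation model based on density) continuum model of toluene at B3LYP-D3(BJ)/def2-SVP, in electronic energy, moves the barrier, counted from the reactant at its lowest located minimum, by 0.1 kcal/mol: the two values count as about the same. Going from the gas phase to the SMD (solvation model based on density) continuum model of acetonitrile at B3LYP-D3(BJ)/def2-SVP, in electronic energy, moves the barrier, counted from the reactant at its lowest located minimum, by 0.4 kcal/mol: the two values count as about the same.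

That leaves the first thing you asked. As for the height of the climb, keeping the structures of the saddle point and of the minima on both sides as B3LYP-D3(BJ)/def2-SVP gave them, the barrier in electronic energy above the minimum at the reactant end of the path in the gas phase is 31.6 kcal/mol at B3LYP-D3(BJ)/def2-SVP, 32.6 kcal/mol at B3LYP-D3(BJ)/def2-TZVP, 40.6 kcal/mol at M06-2X/6-31G(d), 35.8 kcal/mol at PBE0-D3(BJ)/def2-SVP and 39.2 kcal/mol at ωB97M-V/def2-TZVP. The blind forecast of 26.0 kcal/mol for the barrier in electronic energy above the minimum at the reactant end of the path at ωB97M-V/def2-TZVP//B3LYP-D3(BJ)/def2-SVP in the gas phase turned out 13.2 kcal/mol too low.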